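For the bonds to make and break, read the labels in this reaction: `Oc1c([CH:3]=[O:1])c(C)cc(O)c1C[C@@H](C(CCC1CCCCC1)=C)O.[C@@H]1([C:9]([OH:5])=O)CCC[N:4]1[C:10]1=[CH:11]COCC1>>c1(c([C@@H:3]([OH:1])[C@H:11]2/[C:10](CCOC2)=[N+:4]2/[C@H]([C:9](=O)[O-:5])CCC2)c(c(C[C@H](O)C(CCC2CCCCC2)=C)c(c1)O)O)C`. C3-C11 forms, O1-H5 forms and H5-O5 breaks: two bonds made, one broken. The change drawn is an addition of a proline enamine to an aldehyde. What does each atom carry? C3 is the aldehyde carbon, bonded to O1; C11 is a ring carbon of the enamine, bonded to C10, and C10 bears N4. H5 stands on O5 of the acid group. Between the two sides, C10-C11 becomes a single bond, N4-C10 becomes double and C3-O1 falls to a single bond. In the product N4 carries a positive charge, O5 a negative one, and O1 bears the former H5.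

Now, how large is the barrier? Is that one number, or several? And from which zero do you count?

You need a convention here: numbers mean gas-phase electronic energy, measured from the separated molecules, unless said otherwise. The origin of the coordinates and energies is the neural network potential OrbMol v2. The calculation gives the step a 6.0 kcal/mol barrier above the isolated molecules, in electronic energy. The path was followed from a single initial conformer.

Keep that zero and change the kind of energy. What are low modes after Grimme? Each vibration's entropy is placed between that of a harmonic oscillator and that of a free rotor, the softer vibrations lying closer to the rotor, while zero-point energy and enthalpy stay harmonic. With that treatment you get a 22.5 kcal/mol barrier above the isolated molecules, in free energy (298 K, 1 atm, low modes after Grimme). The barrier from the separated molecules climbs by 16.5 kcal/mol when free energy takes the place of electronic energy.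

Now the zero itself. The substrate and the pyranone proline enamine can be taken as separated molecules or as one bound pair. The bound pair gives the step an 18.3 kcal/mol barrier above the complex of the two partners, in electronic energy. Counting from the complex of the two partners instead of the isolated molecules adds 12.3 kcal/mol to the electronic barrier. The free-energy counterpart is a 19.5 kcal/mol barrier above the complex of both partners, in free energy.

And where does the step lead? It has a reaction energy of 6.8 kcal/mol between the two end minima (a count that starts at the reactant complex), in electronic energy. The potential was fitted to ωB97M-V in def2-TZVPD. The energy of the saddle point was lowered by three tenths of a kcal/mol, to agree with DFT on like steps.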